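The bonds to be made and broken, named by their atom labels, are read from the drawn reaction `C[N+:6](=[CH2:4])[N-:8]C(=O)C(F)(F)F.CCOC[C:9]#[CH:2]>>CCOC[C:9]1=[CH:2][N:8](C(=O)C(F)(F)F)[N:6](C)[CH2:4]1`. As drawn, from left to right, this step is a 1,3-dipolar cycloaddition of an azomethine imine to an alkyne. C4-C9 and N8-C2 are the two new bonds on the product side. No pair of atoms bonded in the reactants is separated outright; what is lost is bond multiplicity. C4-N6 drops to a single bond, and C9-C2, triple in the alkyne, is a double bond in the product.

The azomethine imine is neutral overall but carries two formal charges. N6 is positive, bears a methyl group and is double-bonded to C4, a methylene end. N8 is negative, is singly bonded to N6 and bears a trifluoroacetyl group through that group's carbonyl carbon. The alkyne partner is ethyl propargyl ether: C9 bears the ethoxymethyl group, and C2 is the terminal alkyne carbon, with one hydrogen. As drawn, the methylene end of the azomethine imine is joined to the substituted alkyne carbon, and the acylated nitrogen to the terminal one.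

The product is a single molecule with no formal charges, a five-membered ring of three carbons and two adjacent nitrogens. In it, N6 has three single bonds, to the methyl group, C4 and N8. N8 also has three single bonds, to N6, C2 and the carbonyl carbon, which makes it an amide nitrogen.

The two levels differ in how the energy is computed, not in the structures: the geometries are those of B3LYP-D3(BJ)/def2-SVP; a reaction energy is the difference between the separate, relaxed molecules of the two sides; the energies are electronic, in the gas phase. The reaction energy of this step is -62.2 kcal/mol at B3LYP-D3(BJ)/def2-SVP, -53.3 kcal/mol at B3LYP-D3(BJ)/def2-TZVP; that is a shift of +8.9 kcal/mol. Within the class, over 448 counted steps, the median shift is +9.2 kcal/mol, with eight of ten between +8.2 kcal/mol and +10.2 kcal/mol; this step is among those counted and lies inside that span. Given a further step of the class, its reaction energy at B3LYP-D3(BJ)/def2-SVP plus 9.2 kcal/mol stands for the one at B3LYP-D3(BJ)/def2-TZVP, usually to within 1.0 kcal/mol, as far as that span reaches from the median; the margin is on the shift between the two levels alone, not on how accurate either level is. For this step the rule yields -62.2 kcal/mol plus 9.2 kcal/mol, that is -53.0 kcal/mol, where B3LYP-D3(BJ)/def2-TZVP gives -53.3 kcal/mol, a gap of 0.3 kcal/mol, inside the margin; if the 9.2 kcal/mol is left out, the gap comes to 8.9 kcal/mol.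

How often such an estimate holds was counted on some computed cases of the class; for further cases it may hold less often.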